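The forecaster had the two drawn molecules, the product, the list of bonds that change, and the method that was to be used. It had no energy, no distance and no charge from the calculation. The drawings name the two molecules: partner A is `[CH2-:7][N+:8]#[C:3]CC`, which bears C3, C7 and N8, and partner B is `[CH2:5]=[CH:1]C(N)=O`, which bears C1 and C5. In the drawing of partner A, C7 is a methylene carbon with a formal negative charge, N8 next to it has a formal positive charge, and C3 is tied to N8 by a triple bond and bears an ethyl group. In partner B, C5 is the free methylene end of the double bond and C1 bears the amide group. The product `CC[C:3]1=[N:8][CH2:7][CH2:5][C@@H:1]1C(N)=O` is a five-membered ring. To get there, C3-C1 forms and C7-C5 forms, and no bond of either molecule is broken outright. The labelled reaction is `CC[C:3]#[N+:8][CH2-:7].NC(=O)[CH:1]=[CH2:5]>>CC[C:3]1=[N:8][CH2:7][CH2:5][C@@H:1]1C(N)=O`.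

From this the forecaster reasoned that both new bonds would be made in one step. It reasoned that making two single bonds while breaking none should release a great deal of energy, and that the transition state should therefore come early, with the partners still apart. The forecaster thought the amide group would pull electron density out of the double bond and put the empty orbital mainly on C5. It expected the carbanion carbon C7 to reach for C5 ahead of the other pair, so that C7-C5 should be the tighter contact at the transition state. The C3-C1 contact was expected to trail and to be the longer of the two. On the barrier, the forecaster argued that the frontier orbitals of the two molecules should lie close in energy, and that the climb should therefore be low but still positive.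

Now to the optimised saddle point, in which the amide carbonyl group is s-trans to the reacting double bond beside it. Geometry comes before energy. On the side of the ethyl-bearing carbon, the structure shows C3-C1 measuring 2.48 Å at the transition state. For this distance, the forecast of 2.60 Å for C3-C1 came out 0.12 Å too long, which counts as a hit. At the methylene ends of the two molecules, the saddle point has C7-C5 measuring 2.58 Å. The forecast of 2.20 Å for C7-C5 came out 0.38 Å too short. The guess that C7-C5 would be the shorter of the two contacts did not hold. For scale, the finished ring has C3-C1 measuring 1.53 Å at the product end of the path and C7-C5 measuring 1.55 Å.

How much bonding is there at these distances? A word on the bookkeeping is needed: the charges are IAO charges and the bond orders are of Wiberg's kind, in the IAO basis, at B3LYP-D3(BJ)/def2-SVP. Counted that way, C3-C1 stands at 16% of its change in bond order at the transition state, and C7-C5 stands at 22% of its change in bond order. The double bond of partner B keeps a bond order of 1.69 for C1-C5, and inside partner A the analysis finds a bond order of 1.41 for C7-N8. Over both new contacts, the two forming bonds have made 19% of their change in bond order on average. On where the saddle point lies along the way, the blind forecast that the transition state would be early holds: the transition state is early.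

Some charge has moved between the molecules at this point: partner A has given up 0.18 e of charge at the transition state. The orbital energies belong beside that number, and the gap from the HOMO of partner B to the LUMO of partner A at B3LYP-D3(BJ)/def2-SVP, 6.8 eV, is larger than the gap from the HOMO of partner A to the LUMO of partner B at B3LYP-D3(BJ)/def2-SVP, 4.1 eV.

That leaves the energies, and they need a convention: unless something else is named, an energy here is an electronic energy with zero-point energy at B3LYP-D3(BJ)/def2-TZVP on geometries from B3LYP-D3(BJ)/def2-SVP in the gas phase, and a barrier is counted from the separated molecules. The ring closure as a whole comes with a -60.7 kcal/mol reaction energy in electronic energy with zero-point energy between the separate, relaxed molecules of the two sides at B3LYP-D3(BJ)/def2-TZVP//B3LYP-D3(BJ)/def2-SVP in the gas phase. The cost of reaching the saddle point can be split into what each molecule pays to bend into shape and what the pair gets back from meeting: the 9.6 kcal/mol of electronic energy to distort partner A, the 3.9 kcal/mol of electronic energy to distort partner B and the electronic interaction energy of -16.1 kcal/mol between them add up to the barrier of -2.6 kcal/mol in electronic energy above the separated molecules at B3LYP-D3(BJ)/def2-SVP in the gas phase. Of the two bending costs, the electronic distortion energy of partner A at B3LYP-D3(BJ)/def2-SVP in the gas phase, 9.6 kcal/mol, is larger than that of partner B, 3.9 kcal/mol. A continuum solvent changes the number as well: going from the gas phase to the SMD (solvation model based on density) continuum model of toluene at B3LYP-D3(BJ)/def2-SVP, in electronic energy, raises the barrier, counted from the separated molecules, by 2.0 kcal/mol. In the second medium, going from the gas phase to the SMD (solvation model based on density) continuum model of acetonitrile at B3LYP-D3(BJ)/def2-SVP, in electronic energy, raises the barrier, counted from the separated molecules, by 3.0 kcal/mol. With another functional on the same geometries one obtains a barrier of 1.7 kcal/mol in electronic energy with zero-point energy above the separated molecules at ωB97X-D/6-311+G(d,p)//B3LYP-D3(BJ)/def2-SVP in the gas phase. Under the convention named above, the climb to the saddle point comes out as a barrier of 0.0 kcal/mol in electronic energy with zero-point energy above the separated molecules at B3LYP-D3(BJ)/def2-TZVP//B3LYP-D3(BJ)/def2-SVP in the gas phase. Here the blind forecast of 5.0 kcal/mol for the barrier in electronic energy with zero-point energy above the separated molecules at B3LYP-D3(BJ)/def2-TZVP//B3LYP-D3(BJ)/def2-SVP in the gas phase came out 5.0 kcal/mol too high. For steps of this kind the more reliable ωB97M-V/def2-TZVP puts the reaction energy about 12 kcal/mol lower than B3LYP-D3(BJ)/def2-TZVP does, which would make it about -73 kcal/mol with zero-point energy for this step.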